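In `CC[C@@:3]1(C2CC2)[CH2:5][C:4](=O)[O:6]1>>CC[C:3](C1CC1)=[O:6].O=[C:4]=[CH2:5]`, which bonds have to be made and which broken?

Two bonds have to break, C5-C3 and O6-C4, and no pair of atoms that stands apart on the left has to be joined. The step drawn here, read from left to right, is a [2+2] cycloreversion of a beta-lactone to a ketene and a carbonyl compound. Take the left side now. The reactant `CC[C@@:3]1(C2CC2)[CH2:5][C:4](=O)[O:6]1` is a four-membered ring, running C3, C5, C4, O6. C3 carries an ethyl group and a cyclopropyl ring and is drawn as a stereocentre. C5 is a methylene carbon. The ring holds an ester link: C4 bears a carbonyl oxygen outside the ring and is bonded to O6. On the right stand two separate molecules, with C3 and O6 in one and C5 and C4 in the other. One is the ketone `CC[C:3](=[O:6])C1CC1`, in which C3-O6 rises to a double bond. C3 has three neighbours there, the ethyl group, the cyclopropyl ring and O6, and no drawn configuration. The other is ketene, `[CH2:5]=[C:4]=O`, in which C5-C4 rises to a double bond. C4 then holds two double bonds, one to C5 and one to its carbonyl oxygen.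

All energies are electronic energies in the gas phase; each reaction energy is taken between the separate, relaxed molecules of the two sides; both levels are run on one set of geometries, from B3LYP-D3(BJ)/def2-SVP. This step's reaction energy is 19.1 kcal/mol at B3LYP/def2-SVP and 25.4 kcal/mol at B3LYP-D3(BJ)/def2-SVP: a shift of +6.3 kcal/mol. For this class (167 counted steps), the shift has its median at +5.4 kcal/mol; +3.8 kcal/mol to +6.6 kcal/mol holds eight of ten; among those counted, this step lies inside that span. As to a further step of the class, the reaction energy at B3LYP-D3(BJ)/def2-SVP is estimated as the one at B3LYP/def2-SVP plus 5.4 kcal/mol, usually to within 1.6 kcal/mol (how far that span reaches from its median); it is the shift's spread that the margin measures: how near either level comes to the true value is another matter. This step by the rule: 19.1 kcal/mol plus 5.4 kcal/mol comes to 24.5 kcal/mol; the calculation at B3LYP-D3(BJ)/def2-SVP has 25.4 kcal/mol, a gap of 0.9 kcal/mol, inside the margin.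

How often such an estimate holds was counted on some computed cases of the class; for further cases it may hold less often.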